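The drawing comes first, and the reaction as drawn is `O(C[C@H](Cn1c(=O)c2C(=O)OC(C)(c2cc1)C)[OH:6])c1ccccc1.n1(C)c[n+:9]([C:7](C)=O)cc1.[O-:2]C(C)=O>>C(Oc1ccccc1)[C@@H]([O:6][C:7](=O)C)Cn1c(=O)c2C(OC(C)(C)c2cc1)=O.[OH:2]C(C)=O.c1[n:9]ccn1C`.

The change drawn is an acyl transfer from an acyl imidazolium ion to an alcohol, with a carboxylate taking the proton.

What can be read off these structures? The substrate carries its secondary hydroxyl group as O6-H6. The acetyl methylimidazolium holds the acetyl carbon C7 on the ring nitrogen N9, which bears the formal positive charge. The acetate carries its negative charge on O2. On the product side O6 bears C7, O2 bears the former H6, and N9 carries no acyl group. So O6-C7 and H6-O2 form, while C7-N9 and O6-H6 break. The drawing gives no height for the barrier and no length for any bond at the transition state, and those are what has to be known.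

What can be argued without a number? The forecaster saw the drawings, the bonds that change, the method and the questions, and no number. The forecaster reasoned that the attraction between the ions in the gas phase would have to be partly paid for as charge shifted onto the alcohol oxygen. It reasoned that the acyl imidazolium should nevertheless be a very strong acylating agent with an excellent neutral leaving group. The forecaster concluded that a barrier would remain. The forecaster expected C7-N9 to be clearly lengthened at the transition state because the leaving group would be so good. It also expected the attack to be only partly complete and that bond to be not yet fully broken. The forecaster reasoned that an alkoxide would be far more basic than acetate in the gas phase and that H6 should therefore stay closer to O6.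

Each of these claims needs a number to test it.

The neural network potential OrbMol v2 yielded energies and geometries. The potential aims to copy ωB97M-V with def2-TZVPD. Each electronic energy holds a correction from a small network taught on like steps at the potential's target DFT level.

The scale is gas-phase electronic energy, from the starting minimum; at the start of the path the molecules form one complex.

How high is the step? It has a barrier of 5.9 kcal/mol. The start is one located arrangement of the partners, in one conformer, which need not be the lowest.

The blind forecast of 13.0 kcal/mol for the barrier came out 7.1 kcal/mol too high.

And how do the two sides compare? The calculation returns a reaction energy of -13.2 kcal/mol from the first minimum to the last, with the products together as one complex.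

Energies alone leave the geometry open, so the bonds have to be taken one by one. GFN2-xTB yielded the Wiberg bond orders.

What does the saddle point show for the new bond to the acetyl carbon? The optimised structures have O6-C7 at 2.02 Å at the saddle and O6-C7 at 1.37 Å at the path's end. The same saddle point has a bond order of 0.30 for O6-C7 in the transition state.

And the new bond to the proton? Here the geometry shows an H6-O2 length of 1.06 Å in the transition state and H6-O2 at 0.98 Å at the product end. Its strength at the transition state appears as a bond order of 0.65 for H6-O2 in the transition structure.

How much remains of the bond to the ring nitrogen? The saddle point carries a bond order of 0.84 for C7-N9. Its length is the test of the claim about the leaving group, with a C7-N9 length of 1.47 Å at the path's start and C7-N9 at 1.51 Å in the transition state.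

The forecast of 1.75 Å for C7-N9 was 0.24 Å too long.

How far has O6-H6 stretched? The computed structure has a bond order of 0.18 for O6-H6. The lengths are O6-H6 at 1.02 Å at the path's reactant end and O6-H6 at 1.44 Å at the saddle.

The forecast of 1.20 Å for O6-H6 lay 0.24 Å too short. Zero-point energy is not part of the electronic energies, and a hydrogen moves in this step. At the end of this path the imidazole has left the carbon; a shallow tetrahedral adduct on the way is not ruled out at the reference level.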